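What does this step take, `[CH2:4]=[CH2:5].CC(C)[C:7](C)([C:8]#N)[OH:1]>>N#[C:8][CH2:5][CH3:4].CC(C)[C:7](C)=[O:1]`, and how high is its barrier?

Start with the bonds to be made and broken: C4-H1 and C5-C8 form, O1-H1 and C7-C8 break. In this step a carbon-carbon bond forms, a carbon-hydrogen bond forms, a carbon-carbon bond breaks, a hydrogen-oxygen bond breaks, a carbon-oxygen single bond becomes a double bond and a carbon-carbon double bond becomes a single bond; the steps of its class, steps that start from two molecules, taken from a public data set and computed anew, all share this pattern of bonds between the same elements. The sorting looks at the changing bonds and at which of them share an atom, at nothing beyond in the molecules; the members hold up to 10 non-hydrogen atoms.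

Now take the two molecules one at a time. One of them, `[CH2:4]=[CH2:5]`, is ethene: its carbons are C4 and C5, each a methylene end carrying two hydrogens, and a double bond joins them. The other, `CC(C)[C:7](C)([OH:1])[C:8]#N`, is a cyanohydrin. Its central carbon, C7, carries four groups: a methyl group, an isopropyl group, the hydroxyl oxygen O1 with its hydrogen H1, and the cyano group, attached through its carbon C8. C7 bears no hydrogen of its own, and C8 carries a triple bond to nitrogen.

H1 and C8 start on O1 and C7, two bonded atoms of the cyanohydrin, and they end up on C4 and C5, two bonded atoms of ethene. H1 goes to C4, and the cyano group goes to C5. C5-C4 drops to a single bond, and C7-O1 rises to a double bond. At the saddle point the reacting atoms form a ring of six atoms: C4, C5, C8, C7, O1 and H1.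

The products are propanenitrile, `[CH3:4][CH2:5][C:8]#N`, and a ketone, `C[C:7](=[O:1])C(C)C`. In the nitrile, C4 is now a methyl carbon holding the former H1, and C5 is a methylene carbon holding the cyano group. In the ketone, C7 is a carbonyl carbon with O1 as its oxygen.

The two barriers told here count from the separated molecules; in this class two molecules meet at the saddle point; all at B3LYP-D3(BJ)/def2-SVP, geometries and harmonic frequencies too, as ideal gases at 298.15 K and 1 atm each. A Gibbs free energy of activation adds to the electronic barrier the changes in zero-point energy, thermal enthalpy and, times minus the temperature, entropy. A correction of +9.4 kcal/mol leads from this step's barrier of 44.3 kcal/mol in electronic energy to 53.7 kcal/mol in free energy. By itself the entropy term is +12.2 kcal/mol: two molecules that moved freely are one unit at the saddle point, and that motion is now vibration. Over 67 counted steps of the class: a median correction of +9.3 kcal/mol, +7.6 kcal/mol to +10.8 kcal/mol for four in five; this step's correction lies inside that range. With 9.3 kcal/mol added, the electronic barrier met the barrier in free energy within 1.7 kcal/mol in at least four of five counted steps; the same serves for a further step of the class. Checked on this step itself: 53.6 kcal/mol from the rule, 53.7 kcal/mol from the calculation, a distance of 0.1 kcal/mol, inside the margin.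

How often such an estimate holds was counted on some computed cases of the class; for further cases it may hold less often.

This step's electronic barrier is better taken from ωB97M-V/def2-TZVP, which on the same geometries gives 57.6 kcal/mol.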